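Let us start with what is drawn. The diene `[CH2:2]=[CH:9]/[CH:7]=[CH:4]\Cl` carries a chlorine on its end carbon C4, while its other end, C2, is a plain methylene. The partner `O=C/[CH:3]=[CH:5]/Cl` has the aldehyde group on C3 and a chlorine on C5. The new bonds C2-C3 and C4-C5 form, and a six-membered carbocycle `O=C[C@H]1CC=C[C@H](Cl)[C@@H]1Cl` results, with the two chlorines on neighbouring ring carbons.

The forecaster reasoned that the aldehyde would pull electron density from C3 and C5 and so help the step along. It thought that the chlorine on C4 would give the diene scarcely any help. The forecaster argued that two chlorines meeting at one forming bond should push the climb up, toward the upper end for this kind of reaction. For the energy of reaction, the forecaster reasoned that two pi bonds would be traded for two sigma bonds, and it expected the product to lie below the starting molecules.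

Now we need a convention: unless something else is named, an energy here is an electronic energy at ωB97M-V/def2-TZVP on geometries from B3LYP-D3(BJ)/def2-SVP in the gas phase, and a barrier is counted from the separated molecules. For our saddle point the calculation gives a barrier in electronic energy above the separated molecules at ωB97M-V/def2-TZVP//B3LYP-D3(BJ)/def2-SVP in the gas phase that comes to 25.9 kcal/mol. The blind forecast of 18.5 kcal/mol for the barrier in electronic energy above the separated molecules at ωB97M-V/def2-TZVP//B3LYP-D3(BJ)/def2-SVP in the gas phase was 7.4 kcal/mol too low. On the energy of the whole step: the blind forecast of -34.0 kcal/mol for the reaction energy in electronic energy between the separate, relaxed molecules of the two sides at ωB97M-V/def2-TZVP//B3LYP-D3(BJ)/def2-SVP in the gas phase was 10.9 kcal/mol too high.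

What else can we call the barrier? Zero-point energy is the vibrational energy that a molecule keeps even in its lowest state. Once we include it, going from electronic energy to electronic energy with zero-point energy at B3LYP-D3(BJ)/def2-SVP in the gas phase raises the barrier, counted from the separated molecules, by 1.8 kcal/mol. Next on the board comes the enthalpy, where going from electronic energy to enthalpy at B3LYP-D3(BJ)/def2-SVP in the gas phase moves the barrier, counted from the separated molecules, by 0.8 kcal/mol, which counts as about the same. With the free energy we write down a barrier in free energy (harmonic, 1 M) above the separated molecules at ωB97M-V/def2-TZVP//B3LYP-D3(BJ)/def2-SVP in the gas phase that comes to 39.6 kcal/mol. Treating the low modes in the other way, we obtain a barrier in free energy (low modes after Grimme, 1 M) above the separated molecules at ωB97M-V/def2-TZVP//B3LYP-D3(BJ)/def2-SVP in the gas phase that comes to 40.0 kcal/mol.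

Finally, from where do we count? Starting at the complex, we find a barrier in electronic energy above the complex of the two partners at ωB97M-V/def2-TZVP//B3LYP-D3(BJ)/def2-SVP in the gas phase that comes to 26.2 kcal/mol.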